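How does `[H]/N=[CH:4]\[N:5]=[C:3](\N)[NH:6]C>>[H]/N=[CH:4]\[NH:6]C.N[C:3]#[N:5]` run, and how high is its barrier?

Let us begin with what stands on the reacting atoms, since you can read all of that off the drawing. C4 carries one hydrogen and a doubly bonded nitrogen with a hydrogen of its own, and a single bond joins it to N5. N5 is doubly bonded to C3. C3 bears an amino group and N6, and N6 carries a hydrogen and a methyl group. Comparing the two sides, N6-C4 forms, while C4-N5 and N6-C3 break. C3-N5 is drawn double on the left and triple on the right. So N6 and its methyl group pass from C3 to C4, and the reacting atoms C3, N5, C4 and N6 form a ring of four atoms at the transition state.

What would one expect from the structures alone? The forecaster reasoned that the poor orbital overlap of a four-membered cyclic transition state would make the step costly. It expected a barrier typical of four-center shifts. The forecaster reasoned that the lone pair on N6 would reach for C4, since that carbon should accept electron density. It expected N6-C4 to form before C4-N5 breaks. The forecaster concluded that the path would run in two stages. The forecaster judged that the transition state would be central, since the overall energy change should be modest.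

Now for the calculation, and two conventions to keep in mind. Barriers are counted from the minimum at the reactant end of the path; unless something else is named they are given in electronic energy, in the gas phase, at B3LYP-D3(BJ)/def2-SVP. In what comes next, the bond orders are of Wiberg's kind, in the IAO basis and the charges are IAO charges.

How far does N6 stand from C4 on the climb? 26% into the stretch of the path in which the bonds change, the electronic energy at B3LYP-D3(BJ)/def2-SVP in the gas phase stands at 34.6 kcal/mol above the minimum at the reactant end of the path; N6-C4 is 2.17 Å long (bond order 0.09), C4-N5 is 1.49 Å long (0.97), N6-C3 is 1.41 Å long (1.01).

Where does the transition state lie? The transition state lies at 63% of the stretch of the path in which the bonds change. The blind forecast that the transition state would be central holds: judged by how far the bond changes have come, the transition state is central.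

Turn now to C4-N5 and N6-C3, the two bonds that break. 63% into the stretch of the path in which the bonds change, the electronic energy at B3LYP-D3(BJ)/def2-SVP in the gas phase stands at 74.3 kcal/mol above the minimum at the reactant end of the path; N6-C4 is 1.62 Å long (bond order 0.72), C4-N5 is 2.03 Å long (0.37), N6-C3 is 1.54 Å long (0.78).

The point at 63% of that stretch is not the path's end: its energy stands 56.6 kcal/mol above the minimum at the product end of the path. The calculation also gives a reaction energy in electronic energy between the minima at the two ends of the path at B3LYP-D3(BJ)/def2-SVP in the gas phase that comes to 17.7 kcal/mol.

How high is the barrier, then? The step comes out with a 74.3 kcal/mol barrier in electronic energy above the minimum at the reactant end of the path at B3LYP-D3(BJ)/def2-SVP in the gas phase, next to a 72.2 kcal/mol barrier in electronic energy above the minimum at the reactant end of the path at ωB97M-V/def2-TZVP//B3LYP-D3(BJ)/def2-SVP in the gas phase. On the height, the blind forecast of 47.0 kcal/mol for the barrier in electronic energy above the minimum at the reactant end of the path at B3LYP-D3(BJ)/def2-SVP in the gas phase was 27.3 kcal/mol too low.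

Do the bonds change together or one after the other? The blind forecast that N6-C4 would change before C4-N5 along the path does not hold: along the path C4-N5 and N6-C4 change together. Along the path C4-N5 changes before N6-C3. C4-N5 reaches half of its change at 53% of the stretch of the path in which the bonds change, and N6-C3 reaches half of its change at 73% of that stretch. At the transition state, C4-N5 and N6-C4 are about equally far along, and at the transition state, N6-C3 is less advanced than C4-N5. For the shape of the whole path, the blind forecast that the path would run in two stages does not hold: the path has a single stage.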